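`N[C:4]1=[CH:9]C[O:5][C:1](=O)C1`

Four atoms carry the whole change in this step: C1, C4, C9 and O5, and at the saddle point they close into a ring of four atoms. The reactant `N[C:4]1=[CH:9]C[O:5][C:1](=O)C1` is a six-membered lactone in which O5 links the carbonyl carbon C1 to a methylene group, and in which C4, the carbon that bears the amino group, is drawn with a double bond to C9. The product `N[C@:4]1([C@@H:9]2C[O:5]2)C[C:1]1=O` holds two three-membered rings. One of them is a cyclopropanone that arises where C1-C4 forms. The other is an epoxide that arises where C9-O5 forms. The ester link C1-O5 breaks, and C4-C9 drops to a single bond that joins the two small rings.

The saddle point and the minima on both sides of it were located at one level only, and every further level enters as a single point on those structures. As a convention for what comes next, the level is B3LYP-D3(BJ)/def2-SVP in the gas phase and the energies are given in electronic energy, unless something else is named; a barrier is counted from the minimum at the reactant end of the path. Two questions are open for this case. How high is the barrier of such a four-centre exchange? How much does that number move when the level is changed while the structures stay as they are?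

On the first question, the calculation gives the following account: on the geometries optimised at B3LYP-D3(BJ)/def2-SVP, the saddle point's and those of the minima on both sides, the barrier in electronic energy above the minimum at the reactant end of the path in the gas phase comes to 103.9 kcal/mol at B3LYP-D3(BJ)/def2-SVP, 104.0 kcal/mol at B3LYP/def2-SVP and 103.9 kcal/mol at ωB97M-V/def2-TZVP.

The reaction energy is taken in the same order of levels. The calculation gives a 70.4 kcal/mol reaction energy in electronic energy between the minima at the two ends of the path at B3LYP-D3(BJ)/def2-SVP in the gas phase. Leaving out the dispersion correction gives a 69.6 kcal/mol reaction energy in electronic energy between the minima at the two ends of the path at B3LYP/def2-SVP//B3LYP-D3(BJ)/def2-SVP in the gas phase. The third level gives a 66.7 kcal/mol reaction energy in electronic energy between the minima at the two ends of the path at ωB97M-V/def2-TZVP//B3LYP-D3(BJ)/def2-SVP in the gas phase.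

There remain the shifts of the barrier against the level of the geometries. For the dispersion term the calculation finds that at B3LYP-D3(BJ)/def2-SVP, in electronic energy, the D3(BJ) dispersion term moves the barrier, counted from the minimum at the reactant end of the path, by 0.1 kcal/mol, which counts as about the same. For the third level the calculation finds that going from B3LYP-D3(BJ)/def2-SVP to ωB97M-V/def2-TZVP//B3LYP-D3(BJ)/def2-SVP, in electronic energy in the gas phase, moves the barrier, counted from the minimum at the reactant end of the path, by 0.0 kcal/mol, which counts as about the same.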